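`O=c1o[cH:5][cH:6][cH:2][cH:8]1.CN(C)C(=O)[C:9]#[CH:4]`

Which bonds have to be made and broken among C8, C5, C4 and C9 is read from the reaction as drawn: `O=c1o[cH:5][cH:6][cH:2][cH:8]1.CN(C)C(=O)[C:9]#[CH:4]>>CN(C)C(=O)[C:9]1=[CH:4][C@H:8]2C(=O)O[C@@H:5]1[CH:6]=[CH:2]2`. As drawn, from left to right, this step is a Diels-Alder reaction of a 2-pyrone with an alkyne. C8-C4 and C5-C9 are the two new bonds, both carbon-carbon single bonds. No connection between two atoms is gone on the product side. On the left stands the pyrone, a six-membered ring of five carbons and one oxygen, with a carbonyl group on a ring carbon next to that oxygen. C5 is the carbon on the other side of the ring oxygen, C8 is bonded to the carbonyl carbon, and each carries one hydrogen. The partner is a terminal alkyne: C9 carries the dimethylamide group through its carbonyl carbon, and C4 carries one hydrogen. On the right stands one bicyclic lactone. C5 and C8 are its bridgeheads, linked by three two-atom bridges: the ring oxygen with the carbonyl carbon, C6 with C2, and C9 with C4. C8-C2 drops to a single bond, and C6-C5 drops to a single bond. C2-C6 rises to a double bond. C4-C9, triple in the alkyne, is double in the product. The two levels differ in how the energy is computed, not in the structures: the geometries are those of B3LYP-D3(BJ)/def2-SVP; the comparison is of electronic energies in the gas phase; a reaction energy is the difference between the separate, relaxed molecules of the two sides. For this step the calculation gives a reaction energy of -30.3 kcal/mol at B3LYP/def2-SVP and of -38.9 kcal/mol at B3LYP-D3(BJ)/def2-SVP: the reaction energy shifts by -8.6 kcal/mol. In this class, with 389 steps counted, shifts run from -10.6 kcal/mol to -7.8 kcal/mol in eight cases of ten, with a median of -9.0 kcal/mol; this step is among those counted and lies inside that span. For a further step of this class, its reaction energy at B3LYP/def2-SVP less 9.0 kcal/mol stands for the one at B3LYP-D3(BJ)/def2-SVP; 1.6 kcal/mol is the margin, that span's farthest reach from its median; what the margin covers is the shift's spread among the counted steps, not the error of either level. Worked on this step, -30.3 kcal/mol less 9.0 kcal/mol makes -39.3 kcal/mol, against -38.9 kcal/mol at B3LYP-D3(BJ)/def2-SVP; the difference, 0.4 kcal/mol, is inside the margin.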